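In `[H]/N=[C:7](\C(C)=O)[NH:2][C-:4]=[NH2+]` the carbon C7 carries three groups: an imine nitrogen bound by a double bond, an acetyl group, and the nitrogen N2. N2 bears one hydrogen and links C7 to C4. As drawn, C4 holds a formal negative charge and has only two neighbours, N2 and a terminal nitrogen with two hydrogens and a formal positive charge. In the product `[H]/N=[C:7](C(C)=O)/[C:4](N)=[N:2]/[H]` the same atoms are joined in another sequence. C7 keeps its imine nitrogen and its acetyl group but is now attached to C4, and N2 stands at the end of a branch on C4.

Reading one drawing against the other gives the changes. C7-C4 forms. C7-N2 breaks. C4-N2 rises to a double bond, while the terminal nitrogen becomes an amino group on C4. The carbon C7, with both of its remaining groups, thus moves from N2 to the neighbouring atom C4. At the saddle point the reacting atoms C7, N2 and C4 form a ring of three atoms. The saddle point and the minima on both sides of it were optimised at B3LYP-D3(BJ)/def2-SVP; every other level enters as a single point on those structures.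

Two questions are open. How high is the barrier for this shift of C7? How far does the value differ from one level to another? One convention comes before any energy: unless something else is named, an energy here is an electronic energy at B3LYP-D3(BJ)/def2-SVP in the gas phase, and a barrier is counted from the minimum at the reactant end of the path. For the height of the barrier, keeping the structures of the saddle point and of the minima on both sides as B3LYP-D3(BJ)/def2-SVP gave them, the barrier in electronic energy above the minimum at the reactant end of the path in the gas phase is 47.9 kcal/mol at B3LYP-D3(BJ)/def2-SVP, 48.5 kcal/mol at B3LYP/def2-SVP, 47.2 kcal/mol at M06-2X/def2-TZVP and 48.2 kcal/mol at ωB97M-V/def2-TZVP.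

The reaction energy is taken in the same order of levels. The geometry's own level yields a -27.8 kcal/mol reaction energy in electronic energy between the minima at the two ends of the path at B3LYP-D3(BJ)/def2-SVP in the gas phase. Next stands a -26.7 kcal/mol reaction energy in electronic energy between the minima at the two ends of the path at B3LYP/def2-SVP//B3LYP-D3(BJ)/def2-SVP in the gas phase. The third level has a -26.5 kcal/mol reaction energy in electronic energy between the minima at the two ends of the path at M06-2X/def2-TZVP//B3LYP-D3(BJ)/def2-SVP in the gas phase, and the fourth has a -26.5 kcal/mol reaction energy in electronic energy between the minima at the two ends of the path at ωB97M-V/def2-TZVP//B3LYP-D3(BJ)/def2-SVP in the gas phase.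

There remain the shifts of the barrier against the geometry's own level. Going from B3LYP-D3(BJ)/def2-SVP to B3LYP/def2-SVP//B3LYP-D3(BJ)/def2-SVP, in electronic energy in the gas phase, moves the barrier, counted from the minimum at the reactant end of the path, by 0.6 kcal/mol, which counts as about the same. Going from B3LYP-D3(BJ)/def2-SVP to M06-2X/def2-TZVP//B3LYP-D3(BJ)/def2-SVP, in electronic energy in the gas phase, moves the barrier, counted from the minimum at the reactant end of the path, by 0.7 kcal/mol, which counts as about the same. Going from B3LYP-D3(BJ)/def2-SVP to ωB97M-V/def2-TZVP//B3LYP-D3(BJ)/def2-SVP, in electronic energy in the gas phase, moves the barrier, counted from the minimum at the reactant end of the path, by 0.3 kcal/mol, which counts as about the same.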